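Take this reaction and tell me which bonds have to be made and which have to change: `C/[N:7]=[N+:5](\C)[N-:2]C(=O)C(F)(F)F.CC(C)[C:9]#[CH:1]>>CC(C)[C:9]1=[CH:1][N:2](C(=O)C(F)(F)F)[N:5](C)[N:7]1C`. Two bonds form, N7-C9 and N2-C1. N7-N5 drops to a single bond. C9-C1, the triple bond of the alkyne, drops to a double bond. Does any bond break outright? No: the two partners join, and you can count every atom of both in the product.

So what are you looking at on the left? One partner is `C/[N:7]=[N+:5](\C)[N-:2]C(=O)C(F)(F)F`, a chain of three nitrogen atoms. N7, at one end, carries a methyl group and is double-bonded to N5. N5, in the middle, carries another methyl group and the formal positive charge. N2, at the other end, carries the formal negative charge and the trifluoroacetyl group, bonded through its carbonyl carbon. The other partner is `[CH:1]#[C:9]C(C)C`, a terminal alkyne: C1 carries a hydrogen atom and C9 carries the isopropyl group.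

Which end of the chain goes to which carbon? Read it off the product, `CC(C)[C:9]1=[CH:1][N:2](C(=O)C(F)(F)F)[N:5](C)[N:7]1C`. N7 is bonded to C9, the carbon with the isopropyl group, and N2 is bonded to C1, the carbon with the hydrogen atom. Now count the ring: C9, C1, N2, N5, N7, which makes five atoms, three from the chain and two from the alkyne. What has become of the formal charges? In the product as drawn they are gone, and each of the three nitrogen atoms has three single bonds. The ring keeps one double bond, between C9 and C1. The two methyl groups, the trifluoroacetyl group and the isopropyl group stay on the atoms that carried them on the left.

How high is the barrier of this step? Each number in a solvent rests on single points at the gas-phase geometries, in electronic energy at B3LYP-D3(BJ)/def2-SVP, and is set against the gas phase; the barrier is counted from the complex of the two partners; up to 0.5 kcal/mol counts as about the same. For this step the calculation finds a barrier of 16.3 kcal/mol in the gas phase. Keep the drawing in front of you: C9 bears the isopropyl group and C1 its hydrogen atom. In the conductor-like model acetonitrile raises the barrier by 2.6 kcal/mol and toluene raises it by 1.4 kcal/mol. In SMD acetonitrile raises the barrier by 2.4 kcal/mol and toluene raises it by 0.5 kcal/mol: the second counts as about the same as in the gas phase. The two continuum models part most for toluene: SMD gives a barrier 0.9 kcal/mol lower than the conductor-like model. By charge is meant the IAO charge. The labelled atoms are, as drawn, the three nitrogen atoms N2, N5 and N7 of the chain and the two alkyne carbons C1 and C9; at them N7-C9 and N2-C1 form, N7-N5 drops to a single bond and C9-C1 drops to a double bond. The labelled atoms bear 0.26 e less charge, whatever its sign, at the transition state than at the reactant end of the path. Of every 100 steps computed alike whose labelled atoms bear over 0.10 e less charge, signs aside, at the transition state, acetonitrile in the conductor-like model lowers the barrier in 31, leaves it about the same in 35 and raises it in 34: this step is one of the 34 with the higher barrier; in SMD acetonitrile raises this step's barrier.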